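`CC(C)/[CH:3]=[S+:5]/[O-:8].C[Si](C)(C)[C:6]#[CH:9]`

Two bonds have to be made in this reaction, C3-C9 and O8-C6, and in the same step C3-S5 drops to a single bond and C9-C6 drops to a double bond. The whole change is written `CC(C)/[CH:3]=[S+:5]/[O-:8].C[Si](C)(C)[C:6]#[CH:9]>>CC(C)[C@@H:3]1[S:5][O:8][C:6]([Si](C)(C)C)=[CH:9]1`. One partner is `CC(C)/C=[S+]/[O-]`, with the labels `CC(C)/[CH:3]=[S+:5]/[O-:8]`. Its reacting part is the chain of C3, S5 and O8: C3 is doubly bonded to S5, and S5 is singly bonded to O8, with a formal positive charge on S5 and a formal negative charge on O8. C3 bears one hydrogen and an isopropyl group, and as drawn the isopropyl group and O8 stand trans across the carbon-sulfur double bond. The other partner is trimethylsilylacetylene, `C#C[Si](C)(C)C`, with the labels `C[Si](C)(C)[C:6]#[CH:9]`. C6 and C9 are the two carbons of its triple bond. C6 bears the trimethylsilyl group, attached through silicon, and C9 is the terminal carbon, with one hydrogen. At the transition state the reacting atoms form a ring of five atoms. The product is `CC(C)[C@H]1C=C([Si](C)(C)C)OS1`, with the labels `CC(C)[C@@H:3]1[S:5][O:8][C:6]([Si](C)(C)C)=[CH:9]1`. It contains a five-membered ring of three carbons, one sulfur and one oxygen. Going round that ring from C3, the atoms run S5, O8, C6, C9 and back to C3. The isopropyl group stays on C3, which keeps its hydrogen and is a stereocentre in the product, drawn in one configuration. The trimethylsilyl group stays on C6, an alkene carbon of the ring bonded to O8. C9 is the other alkene carbon and keeps its hydrogen. Neither S5 nor O8 carries a formal charge in the product. This reaction's class has a card, which rests on 44 reactions of our own computing; each is, as drawn, a 1,3-dipolar cycloaddition of a sulfine (a thiocarbonyl oxide) to an alkyne, and has a path that joins its two ends; all of them are computed here along the path that bonds the substituted carbon of the alkyne to the oxygen end of the dipole, and vary in the group trans to the oxygen on the thiocarbonyl S-oxide's hydrogen-bearing carbon and in the group on the triple bond; this reaction, of which the same holds, is not among them. Energies are electronic energies at ωB97M-V/def2-TZVP//B3LYP-D3(BJ)/def2-SVP in the gas phase; a barrier counts from the separated molecules. Eight of ten barriers of the card lie between 15.9 kcal/mol and 20.4 kcal/mol; the median, 17.9 kcal/mol, is the estimate for this reaction. The card's test on itself: each member is left out in turn and given the median of the others; the mean absolute error is 1.3 kcal/mol, and 75% of the estimates lie within two kcal/mol. This reaction's barrier from the calculation itself is 18.6 kcal/mol. That lies inside the span of the card's middle eight tenths. The estimate is 0.7 kcal/mol too low; this miss is smaller than the card's mean error, 1.3 kcal/mol. At the saddle point, C3-C9 measures 2.06 Å to 2.24 Å in eight of ten of the card's reactions; the estimate, their median, is 2.10 Å, the calculated length 2.05 Å, 0.05 Å apart; O8-C6 measures 2.13 Å to 2.42 Å in eight of ten of the card's reactions; the estimate, their median, is 2.36 Å, the calculated length 2.44 Å, 0.08 Å apart. Of the two forming bonds, estimate and calculation have the same one as the longer: O8-C6. By how far its bonds have changed, this is an early transition state.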